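Start with the bond between the aromatic rings, for that bond is what turns in all the cases you are about to meet. In each the step is the passage of two linked aromatic rings through a common plane. You may ask where the figures come from. The origin of the geometries and energies is OrbMol v2, a neural network potential.

First look at `CC1(C)CC(=O)c2c(C3CC3)[n:2][n:3](-[c:1]3[cH:7]cc(Cl)c[c:8]3Cl)[c:6]2[CH2:4]1`, case A. Here N3-C1 ties a benzene ring with chlorines to a pyrazole ring, and that pyrazole also carries a cyclopropyl group and shares an edge with a ketone ring holding twin methyl groups on one carbon. What stands beside the axis? Around N3-C1 of case A, C8 bears a chlorine, C7 bears a hydrogen, C6 belongs to a fused ring and N2 is bare. And what meets what as the rings turn? Going through the plane brings C6 of case A past C7 and N2 past C8. How far do they swing? The angle between the two ring planes of case A is about 70° in the form it leaves, 7° at the saddle and about 65° in the form it reaches. Where C6 of case A passes C7, the nearest approach is H4···H7 at 1.82 Å.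

Now turn to `COc1ccc(C2=[N:12][n:16]3c(n[n:11][c:9]3-[c:13]3[cH:10]ccc[c:15]3Cl)SC2)cc1O[C@@H]1CCOC1`, case B. Here C9-C13 ties a benzene ring with a chlorine to a triazole ring, and the triazole shares an edge with a ring holding sulfur; out at the far end sits another benzene ring with a methoxy group and an ether link to an oxolane ring. Which atoms flank the bond this time? Of the four atoms beside the axis of case B, C15 bears a chlorine, C10 bears a hydrogen, N16 belongs to a fused ring and N11 is bare. Who faces whom on the way through? At the saddle point N16 of case B faces C10 and N11 faces C15. The angle between the two ring planes of case B moves from about 55° through 5° in the transition state to about 60°. Where N16 of case B passes C10, N12···H10 closes to 2.13 Å in the transition state.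

Last, take `CCCCN(CC)c1cc(C)[n:22][c:20]2c1n(CC)[n:23][c:19]2-[c:21]1[c:17](Cl)cc(Cl)c[cH:24]1`, case C. Here C19-C21 ties a benzene ring with chlorines to a pyrazole ring, whose neighbouring pyridine ring carries a methyl group and an amine with butyl and ethyl arms; another ethyl group sits on a pyrazole nitrogen. And the atoms at the edges here? Next to the axis of case C, N23 is bare, C20 belongs to a fused ring, C24 bears a hydrogen and C17 bears a chlorine. At the saddle point C20 of case C faces C24 and N23 faces C17. At the saddle point the twist about C19-C21 of case C comes to 1°; it is about 40° in the form it leaves and about 45° in the form it reaches. On the edge where C20 of case C faces C24, the closest contact at the transition state is N22···H24 at 2.19 Å.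

Now the question that matters: how do the barriers rank? Set your scale first. Barriers start from the starting minimum, in gas-phase electronic energy. The computation gives a 12.1 kcal/mol barrier for case A and a climb of 7.1 kcal/mol to the saddle point for case B. It also gives a climb of 1.4 kcal/mol to the saddle point for case C. One starting conformer of each molecule was followed. What of the far side of each path? End minus start of case A is 0.1 kcal/mol, too little to call one the lower. Each molecule has a single located saddle point here, and others may exist. The second minimum of case B sits 2.6 kcal/mol above the first. The potential imitates ωB97M-V in def2-TZVPD. The end minus the start of case C comes to 0.0 kcal/mol, and the two count as level. Put the climbs in a line and you have your answer. Ranked by rising barrier: case C, case B, case A. Read that line as it stands. These are different molecules, so a gap in barrier need not come from the axis alone.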